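Bonds to make and break in `c1coc(C[CH:9]=[O+:5][BH3-:1])c1>>c1coc(C[CH2:9][O:5][BH2:1])c1`: H1-C9 has to form, B1-H1 has to break. As drawn, from left to right, this step is a hydride shift from boron to carbon in the Lewis adduct of a borane and a carbonyl compound. Left side, the adduct of borane with an aldehyde: B1 holds three hydrogens, H1 among them, plus O5, and carries the formal negative charge. O5 carries the formal positive charge and is double-bonded to C9. C9 bears one hydrogen and a methylene carbon. That methylene joins a furan ring at the carbon next to the ring oxygen. The furan is a five-membered ring with two carbon-carbon double bonds. Right side, a neutral alkoxyborane: B1 has two hydrogens and is bonded to O5, and O5 bears a formal charge of zero. C9 now has two hydrogens, the former H1 being one of them, and C9-O5 drops to a single bond. As its zero a barrier has the reactant at its lowest located minimum; the structures are the gas-phase ones throughout, and a solvent model is laid on them in single-point calculations; the barriers told here are electronic energies, all at B3LYP-D3(BJ)/def2-SVP. From a conductor-like polarizable continuum model of acetonitrile to the SMD (solvation model based on density) continuum model of acetonitrile this step's barrier goes from 18.2 kcal/mol to 18.6 kcal/mol, and the shift is +0.4 kcal/mol. Looking at all 257 counted steps of this class, eight of ten shifts lie from +0.3 kcal/mol to +0.8 kcal/mol, around a median of +0.6 kcal/mol; this step belongs to those counted and lies within that span. For a further step that belongs to this class, add 0.6 kcal/mol to the value in the conductor-like model of acetonitrile, and the result estimates that step's barrier in the SMD model of acetonitrile; the margin that goes with the estimate is 0.3 kcal/mol, the span's greatest distance from the median; no error of a continuum model is in that margin, only the spread of the shift. For the step at hand, 18.2 kcal/mol plus 0.6 kcal/mol gives 18.8 kcal/mol, while the SMD model of acetonitrile gives 18.6 kcal/mol; the two lie 0.2 kcal/mol apart, inside the margin; the barrier in the conductor-like model of acetonitrile, left as it is, lies 0.4 kcal/mol from the value computed in the SMD model of acetonitrile.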